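Question: which bonds change in the step `C[C@H]1[C@H](CO)[C@@:7]2(C)[N:4]=[N:5][C@@H:8]1[N:1]=[N:2]2>>C[C@H]1[C@H](CO)[C:7](C)=[N:4][N:5]=[CH:8]1.[N:1]#[N:2]`, and how high is its barrier?

Answer: C7 carries a methyl group and no hydrogen, and C8 carries one hydrogen. Each of these carbons is bonded to two nitrogens, one from each of the two nitrogen-nitrogen double bonds: C7 to N2 and N4, C8 to N1 and N5. Next to C7 stands a ring carbon with a hydroxymethyl group, and next to C8 a ring carbon with a methyl group; these two neighbours are bonded to each other, and each bears one hydrogen. C7 and C8 are thus bridgeheads, joined by three bridges of two atoms each: N1 and N2, N4 and N5, and the two substituted carbons. Three six-membered rings share the two bridgehead carbons of the reactant `C[C@@H]1[C@H]2N=N[C@](C)(N=N2)[C@H]1CO`.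

The product side shows which bridge leaves. In `[N:1]#[N:2]` the atoms N1 and N2 stand alone, triple-bonded to each other, with no bond to carbon. The bonds C7-N2 and N1-C8 must therefore break, and N2-N1 rises to a triple bond. No pair of atoms unbonded in the reactant becomes bonded. What remains is `C[C:7]1=[N:4][N:5]=[CH:8][C@@H](C)[C@@H]1CO`, which has a single six-membered ring. That ring holds C7, N4, N5, C8 and the two substituted carbons. C7-N4 rises to a double bond. C8-N5 rises to a double bond. N5-N4 drops to a single bond. The chain C7, N4, N5, C8 thus reads double, single, double as drawn, where the reactant has single, double, single. The methyl group stays on C7 and the hydrogen on C8, and the two substituted carbons keep all their bonds. All six changes lie within the ring C7, N2, N1, C8, N5, N4 of the reactant.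

No structure was relaxed in a solvent: each number there rests on single points at the gas-phase geometries and is set against the gas phase; energies are electronic, at B3LYP-D3(BJ)/def2-SVP, the barrier counted from the minimum at the reactant end of the path; 0.5 kcal/mol or less counts as about the same.

The calculation finds a barrier of 10.1 kcal/mol in the gas phase for this step.

In the conductor-like model acetonitrile lowers the barrier by 0.1 kcal/mol and toluene leaves it unchanged to the tenth of a kcal/mol: both count as about the same as in the gas phase.

In SMD acetonitrile raises the barrier by 0.4 kcal/mol and toluene raises it by 0.3 kcal/mol: both count as about the same as in the gas phase.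

For each solvent the two continuum models, the conductor-like one and SMD, give barriers within 0.5 kcal/mol of each other.

The charges are IAO charges.

The labelled atoms are, as drawn, the bridgehead carbons C7 and C8 and the four nitrogens N1, N2, N4 and N5; the bonds C7-N2 and N1-C8 break at them, and the bonds C7-N4, C8-N5, N2-N1 and N5-N4 change their order.

Signs aside, the labelled atoms bear about as much charge at the transition state as at the reactant end of the path.

In every 100 steps computed alike whose labelled atoms bear about as much charge, signs aside, at the transition state, acetonitrile in the conductor-like model lowers the barrier in 51, raises it in 16 and leaves it about the same in 33: this step belongs to the 33 with about the same barrier; in SMD acetonitrile leaves this step's barrier about the same.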